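Question: for the step `C[C@@H](O)CO[CH:7]=[O:2]>>C[C@@H](O)C[O+]=[C-:7][OH:2]`, how high is the climb, and what does the transition state look like?

The forecaster thought at once of a hydrogen shift between neighbouring atoms inside the formate ester group. As drawn, H7 leaves the formyl carbon C7 and ends on the carbonyl oxygen O2. C7-H7 breaks and O2-H7 forms. The reactant is `C[C@@H](O)CO[CH:7]=[O:2]` and the product is `C[C@@H](O)C[O+]=[C-:7][OH:2]`, drawn with a positive formal charge on the ester oxygen and a negative one on C7. The reacting atoms C7, O2 and H7 make a ring of three atoms at the transition state.

The forecaster reasoned that the rest of the chain would stay a spectator. It thought that the hydroxyl group would sit too remote from the formyl hydrogen to pass it on, so the shift should go through the triangle alone. The forecaster expected a costly step, because a bridging hydrogen and a partly broken pi bond should both have to be paid for. It reasoned that the second oxygen on the carbon should steady the developing carbene centre, and that this should take something off the cost. The forecaster held that the product would lie high above the ester, so the transition state should look like the product. On the lengths, the forecaster assumed that both partial bonds to a bridging hydrogen should come out alike, and it guessed that the breaking bond would be the somewhat longer of the two.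

Now the calculation, geometry first. It finds that the path runs in one stage. The bond that is to break starts as C7-H7 measuring 1.11 Å at the reactant end of the path. The saddle point has 1.21 Å for O2-H7 and 1.26 Å for C7-H7 at the transition state, and the new bond ends as O2-H7 measuring 0.97 Å at the product end of the path. The saddle point carries a single imaginary frequency of 1924i cm-1, and in that motion O2-H7 makes up 74% of the stretching of the two forming and breaking bonds in the imaginary mode.

How far the bonds have changed needs a convention: charges are IAO charges and bond orders are Wiberg bond orders in the IAO basis, at B3LYP-D3(BJ)/def2-SVP. The calculation gives C7-H7 with a bond order of 0.51 at the transition state and O2-H7 with a bond order of 0.34. The carbonyl bond appears as C7-O2 with a bond order of 1.55. For the pair of bonds to hydrogen, on average the two forming and breaking bonds stand at 40% of their change in bond order. The migrating hydrogen carries 0.13 e on H7 at the reactant end of the path, and the calculation then gives 0.35 e on H7 at the transition state.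

The energies need their convention too: the level is ωB97M-V/def2-TZVP//B3LYP-D3(BJ)/def2-SVP in the gas phase and the energies are given in electronic energy, unless something else is named; a barrier is counted from the minimum at the reactant end of the path. The calculation gives a barrier of 79.2 kcal/mol in electronic energy above the minimum at the reactant end of the path at ωB97M-V/def2-TZVP//B3LYP-D3(BJ)/def2-SVP in the gas phase. Across the whole step it gives a reaction energy of 44.5 kcal/mol in electronic energy between the minima at the two ends of the path at ωB97M-V/def2-TZVP//B3LYP-D3(BJ)/def2-SVP in the gas phase.

The verdicts come guess by guess. On the energy, the blind forecast of 72.0 kcal/mol for the barrier in electronic energy above the minimum at the reactant end of the path at ωB97M-V/def2-TZVP//B3LYP-D3(BJ)/def2-SVP in the gas phase came out 7.2 kcal/mol too low. On the forming bond, the blind forecast of 1.26 Å for O2-H7 at the transition state came out 0.05 Å too long, which counts as a hit. On the breaking bond, the forecast of 1.30 Å for C7-H7 came out 0.04 Å too long, which counts as a hit. On the place along the path, the blind forecast that the transition state would be late does not hold: this is a central transition state.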